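`FC(F)S[C:2]([O:6][CH2:8][CH:9]=[CH2:5])=[S:1]`

Note to self: keep your eye on the ring of six reacting atoms, S1, C2, O6, C8, C9 and C5, in `FC(F)S[C:2]([O:6][CH2:8][CH:9]=[CH2:5])=[S:1]>>FC(F)S[C:2](=[O:6])[S:1][CH2:5][CH:9]=[CH2:8]`. The reactant is a thiocarbonyl compound. C2 carries S1 by a double bond, O6 by a single bond, and a second sulfur that bears a difluoromethyl group. O6 carries an allyl chain: C8 is the methylene end bound to oxygen, C9 is the middle carbon with one hydrogen and no other group, and C5 is the terminal methylene of the carbon-carbon double bond. In the one step drawn, S1-C5 forms and O6-C8 breaks, so the allyl chain leaves oxygen and ends up on sulfur through its other end, C5. Inside the ring, C2-O6 rises to a double bond and S1-C2 drops to a single bond, which makes C2 a carbonyl carbon. Along the chain, C9-C5 drops to a single bond and C8-C9 rises to a double bond, which leaves C8 as the new terminal methylene.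

33 reactions that we have computed ourselves make up a card (a summary in numbers, counted over reactions of one class) of this reaction's class: each is, as drawn, a [3,3] rearrangement of an O-allylic thiono compound to the S-allylic thiolo compound, drawn as one step; they all start from an O-allyl S-methyl xanthate or an O-allyl N,N-dimethylthionocarbamate with a group on the middle carbon of the allyl part, or an O-allyl thionoester or xanthate whose allyl part bears no group; for each the path counted is the one that passes through a chair-shaped saddle point. A barrier counts from the minimum at the reactant end of the path; all energies are electronic, at ωB97M-V/def2-TZVP//B3LYP-D3(BJ)/def2-SVP in the gas phase. From 19.8 kcal/mol to 27.2 kcal/mol run the middle eight tenths of the card's barriers; the median of all is 24.8 kcal/mol. Tried on its own members, each left out in turn, the median of the others misses the calculated barrier by 2.9 kcal/mol on the mean; 55% of these estimates lie within two kcal/mol. For this reaction, left out of the count, the card says 24.7 kcal/mol. This reaction's calculated barrier is 26.3 kcal/mol. Of the card's barriers eight in ten fill a range, and this one lies inside it. The estimate came out 1.6 kcal/mol too low, a miss smaller than the card's mean error of 2.9 kcal/mol. At the saddle point, for S1-C5 eight of ten of the card's reactions have 2.57 Å to 2.71 Å, the card estimates 2.64 Å, and the calculation gives 2.71 Å; for O6-C8 eight of ten of the card's reactions have 1.90 Å to 1.92 Å, the card estimates 1.91 Å, and the calculation gives 1.90 Å.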